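`CCC[C@H:9]1[CH2:4][C@H:10]2[CH:2]=[CH:11][C@@H:3]1[CH:8]=[CH:6]2`

Which bonds change when this propyl-bearing bicyclooctadiene comes apart, and how high is the barrier of that step?

Start with what the drawing gives you: a propyl group sits on C9, its neighbour C4 is a bare methylene, and the bridgehead carbons C10 and C3 each carry one hydrogen and no other group. The reaction as drawn is `CCC[C@H:9]1[CH2:4][C@H:10]2[CH:2]=[CH:11][C@@H:3]1[CH:8]=[CH:6]2>>CCC[CH:9]=[CH2:4].[cH:10]1[cH:2][cH:11][cH:3][cH:8][cH:6]1`. The step drawn here, read from left to right, is a retro-Diels-Alder loss of an alkene from a bicyclooctadiene to an arene.

Now take the reactant apart slowly. It is a bicyclic hydrocarbon whose two bridgeheads, C10 and C3, are linked by three two-carbon bridges. One bridge holds the double bond C2-C11, a second holds the double bond C8-C6, and the third is the saturated pair C4 and C9, with C4 attached to C10 and C9 attached to C3. Any two of the bridges make up a six-membered ring.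

The saturated bridge is the part that leaves. Two bonds break, C10-C4 and C3-C9, one at each bridgehead. C9-C4 rises to a double bond, and the departing alkene has a methylene end at C4, while C9 bears the propyl group and one hydrogen. The propyl chain takes part in no bond change. The remaining six carbons, C10, C2, C11, C3, C8 and C6, form the ring of benzene, and each bears one hydrogen. C10-C2, C10-C6, C11-C3 and C3-C8 gain double-bond character, and C2-C11 and C8-C6, the two double bonds of the reactant, become ring bonds of the benzene.

Geometries from B3LYP-D3(BJ)/def2-SVP; on them electronic energies in the gas phase, barriers from the reactant at its lowest located minimum. The barrier of this step: 31.9 kcal/mol at M06-2X/def2-TZVP; 35.1 kcal/mol at ωB97M-V/def2-TZVP; the move, +3.2 kcal/mol. Over 112 steps of the class, computed alike, that change has a median of +3.2 kcal/mol; its middle eight tenths run from +2.9 kcal/mol to +3.5 kcal/mol: this step lies inside that span. What to allow for on a next step of this class computed alike: 0.3 kcal/mol around the barrier at M06-2X/def2-TZVP with the class's median added, as in eight of ten or more of these steps. On this step itself 31.9 kcal/mol with the median added gives 35.1 kcal/mol, 0.0 kcal/mol from the 35.1 kcal/mol at ωB97M-V/def2-TZVP: within that allowance; taken as it is, the barrier at M06-2X/def2-TZVP misses that at ωB97M-V/def2-TZVP by 3.2 kcal/mol; this step is itself among the 112 steps counted.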